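Read the groups off the drawing: `COC(=O)[C:1]([C:2](C1CCC1)=[CH2:9])=[N+:8]=[N-:7]>>COC(=O)[C:1]1=[C:2](C2CCC2)[CH2:9][N:7]=[N:8]1`. As drawn, from left to right, this step is a 1,5-electrocyclisation of a vinyldiazo compound to a 3H-pyrazole.

Which groups sit on the reacting atoms in the reactant? C1 carries the methyl ester group and the diazo unit, and it has no hydrogen. The diazo unit is the chain of N8 and N7, with N8 bonded to C1 and N7 at the free end. N8 bears a positive formal charge and N7 a negative one. C2, next to C1, carries the cyclobutyl group and also has no hydrogen. C9 is a methylene end, bonded only to C2 and to its two hydrogens.

What is the molecule on the product side? It is a neutral ring compound with no formal charges. Its ring is five-membered. The ring atoms are C1, C2, C9, N7 and N8.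

Which bonds are new, and which are gone? One bond is new: C9-N7 forms, joining the methylene end to the free end of the diazo unit. No pair of bonded atoms comes apart.

How do the drawn bond orders differ? C9-C2 drops to a single bond. C2-C1 rises to a double bond. The link from C1 to N8 is drawn double in the reactant and single in the product.

A reaction energy is the difference between the reactant and the product, each at its lowest located minimum; the two levels differ in how the energy is computed, not in the structures: the geometries are those of B3LYP-D3(BJ)/def2-SVP; electronic energies in the gas phase are used throughout.

This step's reaction energy is -3.8 kcal/mol at B3LYP-D3(BJ)/def2-SVP and -10.5 kcal/mol at ωB97M-V/def2-TZVP, a shift of -6.7 kcal/mol.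

Among the 97 steps counted for this class, the same change of level shifts the reaction energy by -6.7 kcal/mol in the median, by -7.8 kcal/mol to -5.7 kcal/mol in eight of ten; this step is among those counted and lies inside that span.

As to a further step of the class, take 6.7 kcal/mol off the value at B3LYP-D3(BJ)/def2-SVP, and the result estimates that step's reaction energy at ωB97M-V/def2-TZVP, usually to within 1.1 kcal/mol, as far as that span reaches from the median; what the margin covers is the shift's spread among the counted steps, not the error of either level.

On this step -3.8 kcal/mol less 6.7 kcal/mol gives -10.5 kcal/mol, which is the value computed at ωB97M-V/def2-TZVP to the tenth.

How often such an estimate holds was counted on some computed cases of the class; for further cases it may hold less often.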